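`[CH:4]#[N+:1][O-:5].C1CC[C:2](=[S:9])CC1>>C1CC[C:2]2(CC1)[O:5][N:1]=[CH:4][S:9]2`

`C=C[C:4]#[N+:1][O-:5].C1CC[C:2](=[S:9])CC1>>C=C[C:4]1=[N:1][O:5][C:2]2(CCCCC2)[S:9]1`

Each of the two reactions drawn here, read from left to right, is a 1,3-dipolar cycloaddition of a nitrile oxide to a thiocarbonyl group.

The single change between the two structures is the group on C4: the hydrogen member carries a hydrogen atom there, the vinyl member a vinyl group. In each member the nitrile oxide is the three-atom unit C4, N1, O5, with C4 triply bonded to N1, a formal positive charge on N1 and a formal negative charge on O5. The partner in both is cyclohexanethione, a six-membered carbocycle in which the ring carbon C2 is double-bonded to S9. In both members two bonds form, C4-S9 and O5-C2: the carbon end of the nitrile oxide joins sulfur, and its oxygen end joins the thione carbon. No bond is drawn as breaking outright. S9-C2 drops to a single bond, and C4-N1, triple in the drawn reactant, is double in the drawn product. The changed group stands directly on a reacting atom, C4, an atom at which a new bond forms. Each product is a spiro compound without formal charges: a five-membered ring of C4, N1, O5, C2 and S9 shares C2 with the six-membered carbocycle. The carbon-carbon double bond of the vinyl group is drawn unchanged in its product.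

Electronic energy and the gas phase apply to every barrier here; a gap is called only where it is larger than 1.0 kcal/mol; no structure is optimised anew for either level: the geometries are those of B3LYP-D3(BJ)/def2-SVP; both members' barriers are counted from the separated molecules. The hydrogen member's barrier stands at 7.9 kcal/mol and the vinyl member's at 5.9 kcal/mol at M06-2X/def2-TZVP; the gap is 2.0 kcal/mol, and the lower barrier is the vinyl member's. For the hydrogen member the barrier at ωB97M-V/def2-TZVP is 6.0 kcal/mol, for the vinyl member it is 3.5 kcal/mol; the vinyl member's is the lower by 2.5 kcal/mol. From M06-2X/def2-TZVP to ωB97M-V/def2-TZVP the hydrogen member's barrier moves by -1.9 kcal/mol and the vinyl member's by -2.4 kcal/mol; the gap, the vinyl member's barrier less the hydrogen member's, goes from -2.0 kcal/mol to -2.5 kcal/mol: a move of 0.5 kcal/mol. Taking the counted pairs of the class together, 50 pairs of 46 reactions, a barrier's move has a median size of 2.2 kcal/mol, a gap's move one of 0.3 kcal/mol, and eight of ten gaps move by no more than 0.7 kcal/mol; counted over the 31 pairs whose gap is called at M06-2X/def2-TZVP: the same order at ωB97M-V/def2-TZVP in 31, the other order in none, too close to call in none; this pair is among those counted. For a further pair of this class, what the gap is at M06-2X/def2-TZVP serves as the estimate at ωB97M-V/def2-TZVP, and eight of ten stay within 0.7 kcal/mol of that; a barrier by itself moves by 2.2 kcal/mol in the median, at least twice as far as a gap (0.3 kcal/mol); these numbers are on the change of level alone, not on how true either level is. With 0.5 kcal/mol, the move of this pair's gap lies within the allowance of 0.7 kcal/mol; and the order stands: the lower barrier is the vinyl member's at M06-2X/def2-TZVP and at ωB97M-V/def2-TZVP.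

How often such an estimate holds was counted on some computed cases of the class; for further cases it may hold less often.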